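`CO[c:12]1[cH:7][cH:5][c:4]([O:13][CH2:9]/[CH:10]=[CH:6]/C)[cH:8][cH:11]1>>CO[C:12]1=[CH:7][C@@H:5]([C@H:6](C)[CH:10]=[CH2:9])[C:4](=[O:13])[CH:8]=[CH:11]1`

`C/[CH:6]=[CH:10]/[CH2:9][O:13][c:4]1[cH:5][cH:7][c:12](F)[cH:11][cH:8]1>>C[C@H:6]([CH:10]=[CH2:9])[C@H:5]1[C:4](=[O:13])[CH:8]=[CH:11][C:12](F)=[CH:7]1`

Taken from left to right as drawn, the one reaction is a Claisen-type [3,3]-sigmatropic rearrangement of an allyl vinyl or allyl aryl ether, sulfide or amine and so is the other.

What stays the same in both reactions, the methoxy member and the fluoro member: the skeleton, the atom labels and every bond named here. On the left-hand side of each stands an ether. A benzene ring has O13 on C4, and O13 carries a butenyl chain running C9, C10, C6, with a methyl group on C6. On the right-hand side of each stands a cyclohexadienone. C4 is now a ketone carbon with O13 as its oxygen, and C5 is a saturated ring carbon that carries the chain, which ends in a vinyl group. Between the two sides, the new bond C5-C6 forms and O13-C9 breaks. C4-O13, C9-C10, C7-C12 and C11-C8 rise to a double bond. C10-C6, C5-C4 and C5-C7 drop to a single bond. The one group that is changed stands on C12 on both sides: the methoxy group in the methoxy member, the fluoro group in the fluoro member. C12 is itself an atom whose bonds change, as one end of C7-C12. It lies para to C4 and two bonds from C5.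

What is compared throughout is the electronic reaction energy at B3LYP-D3(BJ)/def2-SVP; right-hand side less left-hand side, taken between the reactant and the product, each at its lowest located minimum: that is either member's reaction energy; lower means more negative or less positive, and a lower member is named only where the two differ by more than 1.0 kcal/mol; structures are not part of the comparison: reactants and products are the gas-phase ones in both media.

In the gas phase the reaction energy of the methoxy member is 9.8 kcal/mol and that of the fluoro member 12.8 kcal/mol: the methoxy member is lower in reaction energy by 3.0 kcal/mol.

The reaction energies in a conductor-like polarizable continuum model of acetonitrile are 8.7 kcal/mol (the methoxy member) and 11.3 kcal/mol (the fluoro member); the methoxy member's reaction energy is the lower of the two, by 2.6 kcal/mol.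

The fluoro member's reaction energy less the methoxy member's equals the energy of an exchange on paper, in which the fluoro member's reaction runs forwards and the methoxy member's backwards.

From the gas phase to the conductor-like model of acetonitrile, -1.1 kcal/mol is the shift of the methoxy member's reaction energy and -1.5 kcal/mol that of the fluoro member's; with its sign, the difference is +3.0 kcal/mol before and +2.6 kcal/mol after the change, 0.4 kcal/mol apart.

From 1,515 reactions of this class 1,477 pairs were formed and counted: a reaction energy shifts by 1.1 kcal/mol in the median, a difference by 0.5 kcal/mol (sizes only); eight in ten differences change by 1.1 kcal/mol at most; 1,083 pairs can be ranked in the gas phase, and in the conductor-like model of acetonitrile the ranking is unchanged in 952, reversed in none and lost, as too close, in 131; that count includes this pair.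

If the pair is a new one of this class, the difference in the conductor-like model of acetonitrile can be put equal to the one in the gas phase, a rule that is off by 1.1 kcal/mol or less eight times out of ten; in 952 of the 1,083 ranked pairs the lower member stays the same; one reaction energy alone shifts by 1.1 kcal/mol in the median, at least double the 0.5 kcal/mol of a difference; agreement between the two settings is counted; the accuracy of the continuum model is a separate matter.

The rule, applied to this pair, misses by 0.4 kcal/mol, within the 1.1 kcal/mol allowed; in the gas phase as in the conductor-like model of acetonitrile, the lower reaction energy belongs to the methoxy member.

How often such an estimate holds was counted on some computed cases of the class; for further cases it may hold less often.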